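How high is the barrier of this ring closure, and from where is it counted?

Let us begin with the drawing, `Fc1c(F)c(F)c([C:8]([CH:2]=[CH2:3])=[N+:9]=[N-:4])c(F)c1F>>Fc1c(F)c(F)c([C:8]2=[CH:2][CH2:3][N:4]=[N:9]2)c(F)c1F`, and look at what sits around the reacting atoms. C8 bears three groups: the benzene ring with five fluorine atoms, the vinyl group through C2, and the diazo group through N9. C3 is the methylene end of the vinyl group, with two hydrogens. N4 is the end nitrogen of the diazo group, bonded only to N9. The chain C3, C2, C8, N9, N4 therefore has two free ends, and the one new bond is C3-N4. In the drawn product, C2-C8 rises to a double bond, and C3-C2 and C8-N9 drop to single bonds. The product holds a five-membered ring.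

The step drawn here, read from left to right, is a 1,5-electrocyclisation of a vinyldiazo compound to a 3H-pyrazole.

Working from the structures alone, the forecaster expected an easy closure. It reasoned that negative charge on the diazo carbon reaches N4 and that the vinyl end accepts the new bond with little charge separation. The forecaster argued that the fluorinated ring should stabilise that charge in the reactant and push the barrier up slightly. The forecaster judged the step to be decidedly downhill. It reasoned that a charge-separated diazo unit would give way to a cyclic azo linkage and a new carbon-nitrogen single bond. The forecaster thought that losing the conjugation of the alkene with the diazo group would cost little.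

Now we can put energies on the closure.

Barriers are counted from the reactant at its lowest located minimum; unless something else is named they are given in electronic energy, in the gas phase, at ωB97M-V/def2-TZVP//B3LYP-D3(BJ)/def2-SVP.

The closure has a barrier in electronic energy above the reactant at its lowest located minimum at ωB97M-V/def2-TZVP//B3LYP-D3(BJ)/def2-SVP in the gas phase that comes to 24.5 kcal/mol.

The blind forecast of 19.0 kcal/mol for the barrier in electronic energy above the reactant at its lowest located minimum at ωB97M-V/def2-TZVP//B3LYP-D3(BJ)/def2-SVP in the gas phase came out 5.5 kcal/mol too low.

Your second question concerns the start of the count. Another starting point is available, and it gives a barrier in electronic energy above the minimum at the reactant end of the path at ωB97M-V/def2-TZVP//B3LYP-D3(BJ)/def2-SVP in the gas phase that comes to 24.5 kcal/mol.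

Next comes the level of theory.

The barrier in electronic energy above the reactant at its lowest located minimum in the gas phase, always with the saddle point and the minima on both sides as optimised at B3LYP-D3(BJ)/def2-SVP, comes to 23.7 kcal/mol at B3LYP-D3(BJ)/def2-SVP, 27.5 kcal/mol at M06-2X/def2-TZVP, 25.2 kcal/mol at ωB97X-D/6-311+G(d,p), 26.0 kcal/mol at ωB97X-D/def2-SVP and 24.5 kcal/mol at ωB97M-V/def2-TZVP.

Set against the geometry's own level, in electronic energy in the gas phase, the change from B3LYP-D3(BJ)/def2-SVP to M06-2X/def2-TZVP//B3LYP-D3(BJ)/def2-SVP raises the barrier, counted from the reactant at its lowest located minimum, by 3.8 kcal/mol. Likewise, in electronic energy in the gas phase, the change from B3LYP-D3(BJ)/def2-SVP to ωB97X-D/6-311+G(d,p)//B3LYP-D3(BJ)/def2-SVP raises the barrier, counted from the reactant at its lowest located minimum, by 1.5 kcal/mol. In the third case, in electronic energy in the gas phase, the change from B3LYP-D3(BJ)/def2-SVP to ωB97X-D/def2-SVP//B3LYP-D3(BJ)/def2-SVP raises the barrier, counted from the reactant at its lowest located minimum, by 2.3 kcal/mol.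

Where does the step lead? The path ends with a reaction energy in electronic energy between the minima at the two ends of the path at ωB97M-V/def2-TZVP//B3LYP-D3(BJ)/def2-SVP in the gas phase that comes to -14.5 kcal/mol. The same path has a reaction energy in electronic energy between the minima at the two ends of the path at B3LYP-D3(BJ)/def2-SVP in the gas phase that comes to -7.3 kcal/mol. The closure also shows a reaction energy in electronic energy between the separate, relaxed molecules of the two sides at ωB97M-V/def2-TZVP//B3LYP-D3(BJ)/def2-SVP in the gas phase that comes to -14.4 kcal/mol.

The blind forecast of -24.0 kcal/mol for the reaction energy in electronic energy between the separate, relaxed molecules of the two sides at ωB97M-V/def2-TZVP//B3LYP-D3(BJ)/def2-SVP in the gas phase came out 9.6 kcal/mol too low.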